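The ethyl member: `CC[N+:6]([B-:3](F)(F)[CH2:8][CH:4]=[CH2:7])=[C:9](C)C>>CC[N:6]([B:3](F)F)[C:9](C)(C)[CH2:7][CH:4]=[CH2:8]`

The methyl member: `C[N+:6]([B-:3](F)(F)[CH2:8][CH:4]=[CH2:7])=[C:9](C)C>>C[N:6]([B:3](F)F)[C:9](C)(C)[CH2:7][CH:4]=[CH2:8]`

As drawn, from left to right, either reaction is a transfer of the allyl group from boron to the imine carbon within the adduct of an allylborane with an imine, over a ring of six, giving an aminoborane.

One group separates the two structures: the ethyl member has an ethyl group on N6, and the methyl member has a methyl group there. Everything else is drawn alike. Each reactant is an imine bound through its nitrogen N6 to boron B3. The imine carbon C9 carries two methyl groups and is double-bonded to N6. B3 holds two fluorines and the allyl chain, which is attached through C8 and has its double bond between C4 and C7. B3 carries a formal negative charge and N6 a formal positive one.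

In the same step, C7-C9 forms and C8-B3 breaks. C7-C4 drops to a single bond, C4-C8 rises to a double bond, and N6-C9 drops to a single bond. N6 is an end of neither the bond that forms nor the bond that breaks, but it is directly bonded to C9 and to B3, which are. The changed group therefore sits next to both of those atoms.

In each product, N6 keeps its ethyl or methyl group and is bonded to C9 and to B3, which still holds its two fluorines. C9 is now a saturated carbon bearing two methyl groups and the chain through C7, and that chain ends in the double bond between C4 and C8. Neither product carries formal charges.

No lower barrier is named where the two lie within 1.0 kcal/mol; the numbers compared are barriers at B3LYP-D3(BJ)/def2-SVP in the gas phase; for either member a barrier is the height above the reactant at its lowest located minimum; no structure is optimised anew for the other kind of energy: geometries and harmonic frequencies are those of B3LYP-D3(BJ)/def2-SVP; the free energies are for 298.15 K, each molecule taken as an ideal gas at 1 atm. Each member's transition state is a boat; the chair paths are not compared here.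

In electronic energy, the ethyl member has a barrier of 20.7 kcal/mol and the methyl member one of 18.4 kcal/mol: the two lie 2.3 kcal/mol apart, and the methyl member has the lower barrier.

For the ethyl member the barrier in free energy is 22.0 kcal/mol, for the methyl member it is 20.8 kcal/mol; the gap is 1.2 kcal/mol, and the lower barrier is the methyl member's.

Going from electronic energy to free energy, the barrier of the ethyl member moves by +1.3 kcal/mol, that of the methyl member by +2.4 kcal/mol: the gap (the methyl member's barrier less the ethyl member's) goes from -2.3 kcal/mol to -1.2 kcal/mol and so moves by 1.1 kcal/mol.

For the 101 pairs counted in this class, which 97 reactions make up, the sizes of the moves have these medians: 1.6 kcal/mol for a barrier, 0.3 kcal/mol for a gap; for eight of ten gaps the move is 0.7 kcal/mol or less; among the 71 pairs with a called gap in electronic energy the order is the same in free energy for 64, the other way round for none and too close to call for 7; the count takes in this pair too.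

Where a further pair of the class comes in, the gap in free energy is estimated as the gap in electronic energy, plus or minus 0.7 kcal/mol in eight cases of ten; the barriers themselves move at least twice as far: 1.6 kcal/mol in the median against 0.3 kcal/mol; these numbers leave aside how near the harmonic treatment comes to the truth.

This pair's gap moves by 1.1 kcal/mol, beyond the allowance of 0.7 kcal/mol; the order of the two holds, with the methyl member the lower in electronic energy as in free energy.

How often such an estimate holds was counted on some computed cases of the class; for further cases it may hold less often.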